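`C[C@:4]12C[C@@H](Oc3ccccc3)[C@H:8]([CH:3]=[N:1]1)[N:9]=[N:2]2`

Let us begin with what is on the board. C4 carries a methyl group and is bonded to N1, N2 and a ring methylene. C8 carries one hydrogen and is bonded to N9, to C3 and to the ring carbon that bears the phenoxy group. That methylene and the phenoxy-bearing carbon form one bridge between C4 and C8. A second bridge is the imine, with C3 double-bonded to N1, and the third is the azo unit, with N2 double-bonded to N9.

The step as drawn is `C[C@:4]12C[C@@H](Oc3ccccc3)[C@H:8]([CH:3]=[N:1]1)[N:9]=[N:2]2>>C[C:4]1=[N:1][CH:3]=[CH:8][C@H](Oc2ccccc2)C1.[N:9]#[N:2]`. Two bonds break, C4-N2 and N9-C8, and N2 and N9 leave as dinitrogen. In the drawn product C4-N1 rises to a double bond, C8-C3 rises to a double bond, N2-N9 rises to a triple bond and C3-N1 drops to a single bond.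

The step drawn here, read from left to right, is a retro-Diels-Alder loss of dinitrogen from the bridged adduct of an azine and an alkene or allene.

What might one look for from these structures alone? The forecaster reasoned that making dinitrogen should carry the step strongly downhill, so the transition state should sit early. It reasoned that the quaternary C4 should bear developing radical or cationic character better than C8, so C4-N2 should stretch ahead of N9-C8. The forecaster pictured both cleavages on one continuous descent through a single transition state, with no discrete intermediate. The forecaster argued that an unsaturated remaining bridge should ease the loss of dinitrogen, and that the methyl group at C4 should lower the barrier further.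

Now to the calculation, and two definitions go on the board. By bond order is meant the Wiberg bond order in the IAO basis. Unless something else is named, an energy here is an electronic energy at B3LYP-D3(BJ)/def2-SVP in the gas phase and a barrier is counted from the minimum at the reactant end of the path.

Where does the transition state lie? The transition state is reached at 25% of the stretch of the path in which the bonds change. Watching C4-N2 and N9-C8, we note that 25% of the way along the stretch of the path in which the bonds change, the electronic energy at B3LYP-D3(BJ)/def2-SVP in the gas phase lies 6.2 kcal/mol above the minimum at the reactant end of the path; C4-N2 measures 1.80 Å (bond order 0.58), N9-C8 measures 1.83 Å (0.58).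

How high is the climb? The computed climb is a 9.5 kcal/mol barrier at ωB97M-V/def2-TZVP//B3LYP-D3(BJ)/def2-SVP in the gas phase, in electronic energy, above the minimum at the reactant end of the path. Beside it stands a 6.2 kcal/mol barrier at B3LYP-D3(BJ)/def2-SVP in the gas phase, in electronic energy, above the minimum at the reactant end of the path. The blind forecast of 27.0 kcal/mol for the barrier in electronic energy above the minimum at the reactant end of the path at B3LYP-D3(BJ)/def2-SVP in the gas phase turned out 20.8 kcal/mol too high.

How far have the two breaking bonds moved at the saddle point? The blind forecast that the transition state would be early holds: at the transition state the two breaking bonds stand, on average, at 37% of their change in bond order; under 40% counts as early and over 60% as late, so it is early; the per cent of the stretch measures something else, the place on the way. At the transition state, N9-C8 and C4-N2 are about equally far along.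

Do C4-N2 and N9-C8 change one after the other? The blind forecast that C4-N2 would change before N9-C8 along the path does not hold: along the path N9-C8 and C4-N2 change together. C4-N2 is half changed at 34% of the stretch of the path in which the bonds change, and N9-C8 is half changed at 33% of that stretch.

Turning to the shape of the path, the blind forecast that the path would run in one stage holds: the path has a single stage.

Follow C4-N2 and N9-C8 beyond the saddle point, where 73% of the way along the stretch of the path in which the bonds change, the electronic energy at B3LYP-D3(BJ)/def2-SVP in the gas phase lies 13.8 kcal/mol below the minimum at the reactant end of the path; C4-N2 measures 2.25 Å (bond order 0.11), N9-C8 measures 2.30 Å (0.12). From the point at 73% of that stretch the energy has 23.5 kcal/mol yet to fall to the minimum at the product end of the path. The whole step comes out with a -37.3 kcal/mol reaction energy at B3LYP-D3(BJ)/def2-SVP in the gas phase, in electronic energy, between the minima at the two ends of the path.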